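I start with the drawing: `C1CC1[N+:1](=[CH2:2])[O-:3].C/[CH:7]=[N:8]/C>>C[C@H:7]1[O:3][N:1](C2CC2)[CH2:2][N:8]1C`. N1 carries a cyclopropyl group and O3, and it bears the formal positive charge. O3 bears the formal negative charge. C2 is a methylene end on N1. On the other partner, C7 carries a methyl group and one hydrogen, and N8 carries a methyl group. That settles the substituents.

As drawn, from left to right, this step is a 1,3-dipolar cycloaddition of a nitrone to an imine.

Now I read the bonds. C2-N8 forms. O3-C7 forms. Two bonds form, so a ring closes in the product. C2-N1 drops to a single bond. N8-C7 drops to a single bond. I note the shape of the saddle point: its reacting atoms form a ring of five atoms, and it is endo.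

I fix the structures next. The saddle point and the minima on both sides were optimised at B3LYP-D3(BJ)/def2-SVP. Every other level is a single point on those structures. I have three questions. How high is the barrier at each level? What is the reaction energy at each? How far does each barrier lie from the one at the level of the optimisation?

I need a convention before any energy: barriers are counted from the separated molecules; unless something else is named they are given in electronic energy, in the gas phase, at B3LYP-D3(BJ)/def2-SVP.

I begin with the level of the optimisation. The calculation gives a barrier of 15.5 kcal/mol in electronic energy above the separated molecules at B3LYP-D3(BJ)/def2-SVP in the gas phase. For the whole step I write down a -21.3 kcal/mol reaction energy in electronic energy between the separate, relaxed molecules of the two sides at B3LYP-D3(BJ)/def2-SVP in the gas phase.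

I keep the basis set and turn to B3LYP/def2-SVP. This single point yields a barrier of 23.7 kcal/mol in electronic energy above the separated molecules at B3LYP/def2-SVP//B3LYP-D3(BJ)/def2-SVP in the gas phase. The two sides of the step are separated by a -14.8 kcal/mol reaction energy in electronic energy between the separate, relaxed molecules of the two sides at B3LYP/def2-SVP//B3LYP-D3(BJ)/def2-SVP in the gas phase. Going from B3LYP-D3(BJ)/def2-SVP to B3LYP/def2-SVP//B3LYP-D3(BJ)/def2-SVP, in electronic energy in the gas phase, raises the barrier, counted from the separated molecules, by 8.2 kcal/mol.

I move on to PBE0-D3(BJ)/def2-TZVP. Here I find a barrier of 17.4 kcal/mol in electronic energy above the separated molecules at PBE0-D3(BJ)/def2-TZVP//B3LYP-D3(BJ)/def2-SVP in the gas phase. The step as a whole comes with a -23.1 kcal/mol reaction energy in electronic energy between the separate, relaxed molecules of the two sides at PBE0-D3(BJ)/def2-TZVP//B3LYP-D3(BJ)/def2-SVP in the gas phase. Going from B3LYP-D3(BJ)/def2-SVP to PBE0-D3(BJ)/def2-TZVP//B3LYP-D3(BJ)/def2-SVP, in electronic energy in the gas phase, raises the barrier, counted from the separated molecules, by 1.9 kcal/mol.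

One level remains: ωB97X-D/6-311+G(d,p). I read off a barrier of 19.0 kcal/mol in electronic energy above the separated molecules at ωB97X-D/6-311+G(d,p)//B3LYP-D3(BJ)/def2-SVP in the gas phase. The step as a whole carries a -22.9 kcal/mol reaction energy in electronic energy between the separate, relaxed molecules of the two sides at ωB97X-D/6-311+G(d,p)//B3LYP-D3(BJ)/def2-SVP in the gas phase. Going from B3LYP-D3(BJ)/def2-SVP to ωB97X-D/6-311+G(d,p)//B3LYP-D3(BJ)/def2-SVP, in electronic energy in the gas phase, raises the barrier, counted from the separated molecules, by 3.5 kcal/mol.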